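Take the step as drawn, `CC/[CH:1]=[CH:6]/[CH:8]=[CH2:2].C[C:5]([N+](=O)[O-])=[CH2:4]>>CC[C@@H:1]1[CH:6]=[CH:8][CH2:2][C@:5](C)([N+](=O)[O-])[CH2:4]1`: an ethyl group sits on C1, at one end of the chain C1, C6, C8, C2, and the other end, C2, is a methylene end. In the second molecule C5 carries a methyl group and the nitro group, and C4 next to it is a methylene end. What has to change? C2-C5 forms, C1-C4 forms, C5-C4 drops to a single bond, C6-C1 drops to a single bond, C2-C8 drops to a single bond, and C8-C6 rises to a double bond. The drawn product has a ring of six atoms, with the ethyl group on C1 and the methyl and nitro groups on C5.

As drawn, from left to right, this step is a Diels-Alder reaction.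

The calculation locates a saddle point for this step, endo in shape, with the reacting atoms in a ring of six atoms. That saddle point and the minima on both sides were optimised at B3LYP-D3(BJ)/def2-SVP, and every other level here is a single point on those geometries.

A sceptic handed one barrier asks at once for the name of its level. What has to be known, then, is what each other level does to the number for these same structures. Which way does each change of level go, and by how much? Unless the sentence names something else, read every energy as electronic energy at B3LYP-D3(BJ)/def2-SVP in the gas phase and every barrier as measured from the separated molecules.

For the level that keeps the basis set and takes another functional, in electronic energy in the gas phase, the change from B3LYP-D3(BJ)/def2-SVP to ωB97X-D/def2-SVP//B3LYP-D3(BJ)/def2-SVP raises the barrier, counted from the separated molecules, by 4.1 kcal/mol. With that functional kept and a new basis set, in electronic energy in the gas phase, the change from B3LYP-D3(BJ)/def2-SVP to ωB97X-D/6-311+G(d,p)//B3LYP-D3(BJ)/def2-SVP raises the barrier, counted from the separated molecules, by 5.7 kcal/mol. For a third functional in a third basis set, in electronic energy in the gas phase, the change from B3LYP-D3(BJ)/def2-SVP to ωB97M-V/def2-TZVP//B3LYP-D3(BJ)/def2-SVP raises the barrier, counted from the separated molecules, by 6.7 kcal/mol.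

Those are differences, and a careful reader also wants the values themselves. What does the barrier come to at each level? The starting value is a 10.3 kcal/mol barrier in electronic energy above the separated molecules at B3LYP-D3(BJ)/def2-SVP in the gas phase. The single points come in the same order, and the first of them brings a 14.4 kcal/mol barrier in electronic energy above the separated molecules at ωB97X-D/def2-SVP//B3LYP-D3(BJ)/def2-SVP in the gas phase. Next comes a 16.0 kcal/mol barrier in electronic energy above the separated molecules at ωB97X-D/6-311+G(d,p)//B3LYP-D3(BJ)/def2-SVP in the gas phase. The third single point brings a 17.0 kcal/mol barrier in electronic energy above the separated molecules at ωB97M-V/def2-TZVP//B3LYP-D3(BJ)/def2-SVP in the gas phase.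

One more question remains open: what lies between the two ends of the step at each of these levels? The geometry's own level yields a reaction energy of -45.7 kcal/mol in electronic energy between the separate, relaxed molecules of the two sides at B3LYP-D3(BJ)/def2-SVP in the gas phase. The first single point brings a reaction energy of -54.0 kcal/mol in electronic energy between the separate, relaxed molecules of the two sides at ωB97X-D/def2-SVP//B3LYP-D3(BJ)/def2-SVP in the gas phase. Next comes a reaction energy of -49.6 kcal/mol in electronic energy between the separate, relaxed molecules of the two sides at ωB97X-D/6-311+G(d,p)//B3LYP-D3(BJ)/def2-SVP in the gas phase. The third single point brings a reaction energy of -48.1 kcal/mol in electronic energy between the separate, relaxed molecules of the two sides at ωB97M-V/def2-TZVP//B3LYP-D3(BJ)/def2-SVP in the gas phase.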